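Here is the step, and you start with the groups at its reacting atoms: `C[Si](C)(C)[C:1]1=[CH:9][C@H:2](C)[C:6](=[O:8])[CH2:7]1>>C[Si](C)(C)[C:1](/[CH:9]=[CH:2]\C)=[CH2:7].[C-:6]#[O+:8]`. The step drawn here, read from left to right, is a cheletropic loss of carbon monoxide from a cyclic ketone to a diene. What do you see on the left? The cyclic ketone is a five-membered ring with one carbon-carbon double bond in it. C6 carries the carbonyl oxygen O8 and has two ring neighbours: C2, which bears a methyl group and one hydrogen and is a stereocentre as drawn, and C7, a methylene carbon. C7 is bonded to C1, and C1 bears the trimethylsilyl group and is double-bonded to C9, which carries one hydrogen and is bonded to C2. What is gone on the right? C2-C6 breaks and C7-C6 breaks, both at C6, and the ring is open. Which bonds are new? C2-C9 rises to a double bond and C1-C7 rises to a double bond, while C9-C1 drops to a single bond. The organic product is a diene with C7 as its methylene end, the trimethylsilyl group on C1, and the methyl group on C2, drawn cis to C1 across C2-C9. The other product is carbon monoxide: C6 and O8 alone, drawn with a triple bond, a formal negative charge on C6 and a formal positive charge on O8. The two levels differ in how the energy is computed, not in the structures: the geometries are those of B3LYP-D3(BJ)/def2-SVP; the energies are electronic, in the gas phase; each reaction energy is taken between the separate, relaxed molecules of the two sides. The reaction energy of this step is 32.3 kcal/mol at B3LYP-D3(BJ)/def2-SVP, 26.1 kcal/mol at B3LYP-D3(BJ)/def2-TZVP: the reaction energy shifts by -6.2 kcal/mol. For this class (454 counted steps), the shift has a median of -6.3 kcal/mol, eight of ten from -6.9 kcal/mol to -5.6 kcal/mol; this step is among those counted and lies inside that span. Given a further step of the class, the reaction energy at B3LYP-D3(BJ)/def2-TZVP is estimated as the one at B3LYP-D3(BJ)/def2-SVP less 6.3 kcal/mol, give or take 0.7 kcal/mol, that span's farthest reach from its median; what the margin covers is the shift's spread among the counted steps, not the error of either level. For this step the rule yields 32.3 kcal/mol less 6.3 kcal/mol, that is 26.0 kcal/mol; the value computed at B3LYP-D3(BJ)/def2-TZVP is 26.1 kcal/mol; the two values lie 0.1 kcal/mol apart, inside the margin.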